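The forecaster had the structures of this step and no number of the calculation. It could see which atoms stand where, and it could see no energy, no length and no bond order. The reaction as drawn is `c1ccc([N-:3][N+:2]#[CH:1])cc1.COB(OC)[C:9]#[CH:5]>>COB(OC)[c:9]1[n:3](-c2ccccc2)[n:2][cH:1][cH:5]1`.

As drawn, from left to right, this step is a 1,3-dipolar cycloaddition of a nitrile imine to an alkyne.

Partner A is `[CH:1]#[N+:2][N-:3]c1ccccc1`, which bears C1, N2 and N3, and partner B is `[CH:5]#[C:9]B(OC)OC`, which bears C5 and C9.

What do the structures show? In partner A the hydrogen-bearing carbon C1 is joined to N2, and N2 is joined to N3, which carries the phenyl ring and the formal negative charge. In partner B a triple bond joins the terminal carbon C5 to C9, and C9 carries the boron atom with its two methoxy groups. Two bonds form, C1-C5 and N3-C9. The drawn product holds a ring of five atoms.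

What might one make of this from the drawing alone? The forecaster reasoned that the negative charge on N3 would spread onto C1 and make that carbon strongly nucleophilic. It reasoned that the empty orbital on boron would act as a pi acceptor and would draw the alkyne's unoccupied orbital toward C5. The forecaster expected the pairing of C1 with C5 to be the strong one. C1-C5 should stand clearly shorter than N3-C9 at the transition state, since the boron group and the phenyl ring would hold the second bond back. The forecaster reasoned that the barrier should be low, since the dipole would be reactive and the boron group should narrow the frontier gap. The forecaster concluded that the transition state should be early, since both partners would be hardly distorted and the forming bonds should still be long.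

What does the saddle point look like? The structure that links the partners to the ring has a single imaginary frequency of 358i cm-1. The calculation places C1-C5 at 2.25 Å at the transition state. The forecast of 2.20 Å for C1-C5 is 0.05 Å shorter than the calculated value and counts as a hit.

And the bond at the nitrogen end? The optimised structure has N3-C9 at 2.70 Å. The forecast of 2.45 Å for N3-C9 is 0.25 Å shorter than the calculated value. The closed ring has C1-C5 at 1.42 Å at the product end of the path and N3-C9 at 1.38 Å.

How high is the climb to this saddle point? Here the level is ωB97M-V/def2-TZVP//B3LYP-D3(BJ)/def2-SVP in the gas phase, energies are told in electronic energy and a barrier is measured from the separated molecules, save where something else is named. Keeping the structures of the saddle point and of the minima on both sides as B3LYP-D3(BJ)/def2-SVP gave them, the barrier in electronic energy above the separated molecules in the gas phase is 6.6 kcal/mol at B3LYP/6-31G(d), 2.0 kcal/mol at M06-2X/6-311+G(d,p), 2.1 kcal/mol at ωB97X-D/6-311+G(d,p) and 2.7 kcal/mol at ωB97M-V/def2-TZVP. The blind forecast of 11.0 kcal/mol for the barrier in electronic energy above the separated molecules at ωB97M-V/def2-TZVP//B3LYP-D3(BJ)/def2-SVP in the gas phase lies 8.3 kcal/mol over the calculated value.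

What does the whole step release? Ring closure comes with a reaction energy of -106.9 kcal/mol at ωB97M-V/def2-TZVP//B3LYP-D3(BJ)/def2-SVP in the gas phase, in electronic energy, between the separate, relaxed molecules of the two sides.

Where do the frontier orbitals of the partners lie? Partner A has the HOMO of partner A at -5.9 eV at B3LYP-D3(BJ)/def2-SVP and the LUMO of partner A at -1.5 eV at B3LYP-D3(BJ)/def2-SVP. Partner B has the HOMO of partner B at -7.7 eV at B3LYP-D3(BJ)/def2-SVP and the LUMO of partner B at -0.4 eV at B3LYP-D3(BJ)/def2-SVP. Which pairing of orbitals is nearer in energy? The gap from the HOMO of partner A to the LUMO of partner B at B3LYP-D3(BJ)/def2-SVP, 5.5 eV, is smaller than the gap from the HOMO of partner B to the LUMO of partner A at B3LYP-D3(BJ)/def2-SVP, 6.2 eV.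

What does it cost to bend the partners into their saddle-point shapes? The electronic distortion energy of partner A at B3LYP-D3(BJ)/def2-SVP in the gas phase, 7.5 kcal/mol, is larger than that of partner B, 3.4 kcal/mol. Against this stands an electronic interaction energy of -13.0 kcal/mol between the two distorted partners at the transition state at B3LYP-D3(BJ)/def2-SVP in the gas phase.

The electrons come next. The charges are IAO charges and the bond orders are of Wiberg's kind, in the IAO basis, at B3LYP-D3(BJ)/def2-SVP. Between the partners, partner A has given up 0.06 e of charge at the transition state, and partner B has taken up 0.06 e of charge at the transition state. Within the partners the saddle point keeps a bond order of 1.45 for N2-N3 at the transition state, a bond order of 2.13 for C1-N2 and a bond order of 2.63 for C5-C9.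

How far have the new bonds come at the saddle point? The bond order of C1-C5 at the transition state, 0.25, is larger than that of N3-C9, 0.11. C1-C5 stands at 18% of its change in bond order at the transition state, and N3-C9 stands at 9% of its change in bond order. Taking the pair, on average the two forming bonds stand at 13% of their change in bond order. C1-C5 makes up 93% of the stretching of the two forming bonds in the imaginary mode, and N3-C9 makes up 7% of the stretching of the two forming bonds in the imaginary mode. Along the path the bonds change in one stage, and along the path N3-C9 lags behind C1-C5. The blind forecast that the transition state would be early holds: the saddle point is early.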